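We begin with the molecule on the board, `C/[CH:2]=[CH:9]/[CH2:5][O:3]/[CH:1]=[CH:7]\c1cccc(C(F)(F)F)c1`. Let us walk along the chain and see what hangs on each atom. C2 carries a methyl group and is double-bonded to C9. C9 is joined to the methylene carbon C5, and C5 is bonded to the ether oxygen O3. On the other side of that oxygen stands C1, double-bonded to C7, and C7 carries the aryl ring, which has a trifluoromethyl group at its meta position. The double bond between C2 and C9 is drawn trans, with the methyl group and C5 on opposite sides. The double bond between C1 and C7 is drawn cis, with O3 and the aryl ring on the same side. Counting from C2 to C7 gives a chain of six atoms: C2, C9, C5, O3, C1, C7. The two ends of that chain are the carbons that carry the substituents.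

Now we draw the change, a Claisen rearrangement. The new bond C7-C2 forms and O3-C5 breaks. C1-O3 rises to a double bond, C5-C9 rises to a double bond, C7-C1 drops to a single bond, and C9-C2 drops to a single bond. What comes out is an aldehyde, with C1 as its carbonyl carbon and C9 and C5 as a vinyl group on C2. Both C2 and C7 become stereocentres, and here the fork opens. The same bonds change on both paths, and the reacting atoms form a ring of six atoms on both. The paths go by the shape of that ring at the saddle point, boat or chair, after the two forms of cyclohexane. The boat path ends at `C=C[C@H](C)[C@H](C=O)c1cccc(C(F)(F)F)c1`, and the chair path ends at `C=C[C@@H](C)[C@H](C=O)c1cccc(C(F)(F)F)c1`.

What should we look for from the structures alone? The forecaster reasoned that the boat would suffer eclipsing along the bonds that form and break. The forecaster thought that the methyl group on C2 would sit comfortably in the chair. The forecaster thought that the aryl group on C7 would be forced into a pseudoaxial position in the chair. That penalty should erode the advantage of the chair. It reasoned that the boat could place the aryl group outward from the allyl part. The forecaster judged that the eclipsing in the boat would weigh against that. The forecaster expected that the chair path would keep the lower barrier, by a reduced margin.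

Unless something else is named, an energy here is an electronic energy at ωB97M-V/def2-TZVP on geometries from B3LYP-D3(BJ)/def2-SVP in the gas phase, and a barrier is counted from the reactant at its lowest located minimum. On the ordering of the two barriers, the blind forecast that the chair path would have the lower barrier holds: the barrier in electronic energy above the reactant at its lowest located minimum at ωB97M-V/def2-TZVP//B3LYP-D3(BJ)/def2-SVP in the gas phase on the boat path, 34.7 kcal/mol, is higher than that on the chair path, 29.8 kcal/mol. The blind forecast of 2.5 kcal/mol for the gap by which the chair path would lie below the other, both barriers taken in electronic energy above the reactant at its lowest located minimum at ωB97M-V/def2-TZVP//B3LYP-D3(BJ)/def2-SVP in the gas phase, came out 2.4 kcal/mol too small.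

We write the computed result beside the two structures: the chair path is favoured over the boat path, of the paths computed. With both computed saddle points on the same diagram, the barrier in electronic energy above the reactant at its lowest located minimum at ωB97M-V/def2-TZVP//B3LYP-D3(BJ)/def2-SVP in the gas phase of the chair path lies 4.9 kcal/mol below that of the boat path. At the other end of both paths stand the two aldehydes, and the reaction energy in electronic energy between the separate, relaxed molecules of the two sides at ωB97M-V/def2-TZVP//B3LYP-D3(BJ)/def2-SVP in the gas phase on the boat path, -13.1 kcal/mol, and that on the chair path, -13.2 kcal/mol, are about the same.

Now to the saddle points themselves. What do the bonds look like there? By bond order is meant the Wiberg bond order in the IAO basis, by charge the IAO charge, at B3LYP-D3(BJ)/def2-SVP. On the position of each saddle point along its path, the transition state is central in both paths. Now the new bond and the charges: the two paths are about the same in the share of its change in bond order that C7-C2 has made, the charge on C7, the charge on O3, the charge on C5 and the charge on C2, all at the transition state.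

We turn to the bond that breaks. The share of its change in bond order that O3-C5 has made at the chair transition state, 64%, is smaller than that at the boat transition state, 71%. Within each path we can set the two drawn bonds against each other. On the boat side, at the boat transition state, C7-C2 is less advanced than O3-C5. On the chair side, at the chair transition state, O3-C5 is further along than C7-C2.

One more pair of barriers from the calculation goes on the board. The barrier in electronic energy above the reactant at its lowest located minimum at B3LYP-D3(BJ)/def2-SVP in the gas phase on the boat path, 27.9 kcal/mol, is higher than that on the chair path, 23.8 kcal/mol.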